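On seeing the structures, the forecaster thought of an ethyl group handed from one nitrogen to another while a small ring closes. What can be read from the drawings is this. The reactant is `C[N:8](C/[C:1](O)=[N:3]\O)[CH2:9]C`, an open chain. N8 carries a methyl group, an ethyl group attached through C9, and a methylene group that links it to C1. C1 bears a hydroxyl group and is drawn with a double bond to N3, which bears a hydroxyl group of its own. The product is `C[N:8]1C[C:1]1(O)[N:3](O)[CH2:9]C`. Set side by side, the two drawings say that N8-C1 forms, C9-N3 forms and C9-N8 breaks, while C1-N3 drops to a single bond. The ring in the product has three members: N8, the linking methylene carbon and C1. The four reacting atoms themselves make a ring of four at the saddle point.

The forecaster reasoned that nothing here would help the step. It argued that a saturated carbon-nitrogen bond of a neutral amine would have to be given up with no good leaving tendency. It thought that the receiving nitrogen would be a poor taker of the ethyl carbon, since its lone pair should be partly tied up in the double bond (a mistake, as that lone pair lies in the plane, orthogonal to the π bond) and damped by the attached hydroxyl group. The attack of N8 on C1 was expected to be geometrically awkward, because in the forecaster's view only one methylene separates the two atoms. The forecaster judged that the two hydroxyl groups would do little for any charge separation. From all this it expected a very costly step, dearer than an ordinary group shift.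

On the look of the saddle point, the forecaster reasoned that an unfavourable small-ring product and a strong breaking bond should push the transition state toward the product side. It expected C9-N8 to be considerably stretched there, and it expected N8-C1 to be partly made but clearly longer than a finished single bond.

Now the geometry. The calculation gives a saddle point with lengths of 1.49 Å for N8-C1 and 2.39 Å for C9-N3 and 2.13 Å for C9-N8 at the transition state. For the ethyl carbon between its two nitrogens, C9-N8 at the transition state, 2.13 Å, is shorter than C9-N3, 2.39 Å. For the electronic side a convention is needed: by bond order is meant the Wiberg bond order in the IAO basis, by charge the IAO charge, at B3LYP-D3(BJ)/def2-SVP on the data set's geometries. The calculation gives a bond order of 0.84 for N8-C1 at the transition state and a bond order of 1.12 for C1-N3. On the ethyl carbon's two contacts, the calculation gives a bond order of 0.38 for C9-N8 and a bond order of 0.37 for C9-N3. As shares of the whole change: N8-C1 has made 88% of its change in bond order, and C9-N3 has made 37% of its change in bond order. For the breaking bond, C9-N8 has made 63% of its change in bond order. Over all of them, on average the three forming and breaking bonds stand at 63% of their change in bond order.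

The question of cost comes next, and for that, energies are given in electronic energy at B3LYP-D3/TZVP in the gas phase, unless something else is named, and a barrier is counted from the reactant as the data set optimised it on its own. The energies are the RGD1 data set's own, at B3LYP-D3/TZVP; the set assigned the saddle point to this reaction with a trained classifier and reports no path followed from it at a DFT level; bond orders and charges are ours, at B3LYP-D3(BJ)/def2-SVP on the data set's geometries. The calculation gives a barrier of 100.3 kcal/mol in electronic energy at B3LYP-D3/TZVP in the gas phase (above the reactant as the data set optimised it on its own). Between the two sides it gives a reaction energy in electronic energy at B3LYP-D3/TZVP in the gas phase (between the molecules of the two sides, each as the data set optimised it on its own) that comes to 23.6 kcal/mol. For the way back it gives a 76.7 kcal/mol reverse barrier in electronic energy at B3LYP-D3/TZVP in the gas phase (above the product as the data set optimised it on its own).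

Item by item, then. On the barrier: the blind forecast of 60.0 kcal/mol for the barrier in electronic energy at B3LYP-D3/TZVP in the gas phase (above the reactant as the data set optimised it on its own) lies 40.3 kcal/mol under the calculated value. On the ring-closing bond: the blind forecast of 1.85 Å for N8-C1 at the transition state is 0.36 Å longer than the calculated value. On the breaking bond: the forecast of 2.10 Å for C9-N8 is 0.03 Å shorter than the calculated value and counts as a hit. On the position of the saddle point: the blind forecast that the transition state would be late holds: this is a late transition state.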